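`[CH2:3]=[S+:5][O-:7].C/[CH:1]=[CH:6]\C=O`

Which bonds have to be made and broken among C1, C3, S5, C6 and O7 can be read from the reaction as drawn: `[CH2:3]=[S+:5][O-:7].C/[CH:1]=[CH:6]\C=O>>C[C@@H:1]1[CH2:3][S:5][O:7][C@@H:6]1C=O`. As drawn, from left to right, this step is a 1,3-dipolar cycloaddition of a sulfine (a thiocarbonyl oxide) to an alkene.

The left side holds two molecules. The sulfine has a methylene end at C3, joined by a double bond to S5, which carries a formal positive charge; O7 carries the formal negative charge. The alkene has its double bond between C1 and C6, with a methyl group on C1 and a formyl group on C6, and these two groups are drawn on the same side of that double bond. The right side holds one molecule, a neutral ring of five atoms. Two bonds are new: C3-C1 joins the methylene end to the carbon with the methyl group, and O7-C6 joins the oxygen to the carbon with the formyl group. No bond is gone outright: C3-S5 drops to a single bond, and C1-C6 drops to a single bond. The product is drawn with defined stereocentres at C1 and C6.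

Everything here is at B3LYP-D3(BJ)/def2-SVP in the gas phase, the geometries and harmonic frequencies too; the class is one in which two molecules become one; both reaction energies are taken between the separate, relaxed molecules of the two sides, the reactant side's energy being taken off the product side's; 298.15 K, every species an ideal gas at 1 atm. A correction of +17.6 kcal/mol leads from this step's reaction energy of -41.3 kcal/mol in electronic energy to -23.7 kcal/mol in free energy. Two molecules end as one, so free motion has turned into vibration: the entropy term alone comes to +14.0 kcal/mol; zero-point energy and thermal enthalpy make up the other +3.6 kcal/mol of the correction. For the 22,021 computed steps of whatever class in which two molecules become one, the largest with 28 non-hydrogen atoms, the median correction is +18.1 kcal/mol, four in five from +16.1 kcal/mol to +19.7 kcal/mol; without a class to go by, the estimate is the electronic reaction energy plus 18.1 kcal/mol, give or take 2.0 kcal/mol. That margin comes from the classes counted, most of them cycloadditions, and does not hold for every class: many steps that join two molecules add only about 15 kcal/mol. The 512 steps counted for this class have their median correction at +18.6 kcal/mol, and four in five of the corrections lie between +17.7 kcal/mol and +19.7 kcal/mol; this step lies under that range. The class's rule gives a further step's reaction energy in free energy as its electronic reaction energy plus 18.6 kcal/mol, give or take 1.1 kcal/mol, as far as that range reaches from the median; it is the correction's spread that the margin measures: how accurate the reaction energy is at this level is another matter. Worked on this step, the rule by the count of molecules gives -23.2 kcal/mol; computed: -23.7 kcal/mol; 0.5 kcal/mol apart, inside the count's margin of 2.0 kcal/mol. The class's rule on this step: -41.3 kcal/mol plus 18.6 kcal/mol gives -22.7 kcal/mol, 1.0 kcal/mol from the computed -23.7 kcal/mol, inside the class's margin of 1.1 kcal/mol; here the coarser rule comes nearer; since the class's margin is the longer side of the class's range, a step beyond the end nearer the median can still lie inside that margin. A basis as small as def2-SVP describes oxidised sulfur poorly. B3LYP-D3(BJ)/def2-SVP puts this step's electronic reaction energy too low: on the same geometries ωB97M-V/def2-TZVP gives -33.6 kcal/mol.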